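The first thought on seeing the structures would go to a methylene carbon with no substituent on it. The reaction as drawn is `CC[N+:7](=[CH2:9])[O-:1].C[C:2]#[C:4]c1ccoc1>>CC[N:7]1[CH2:9][C:2](C)=[C:4](c2ccoc2)[O:1]1`. As drawn, from left to right, this step is a 1,3-dipolar cycloaddition of a nitrone to an alkyne. Partner A is `[CH2:9]=[N+:7]([O-:1])CC`, which bears O1, N7 and C9, and partner B is `C[C:2]#[C:4]c1ccoc1`, which bears C2 and C4. Two bonds form, C9-C2 and O1-C4. The ring of the product has five atoms: O1, N7, C9, C2 and C4. The triple bond C2-C4 becomes a double bond, and C9-N7 drops to a single bond. C2 carries the methyl group, C4 carries the furyl ring, and N7 carries the ethyl group.

The forecaster reasoned that C9 should be the open end of the dipole, and mistook it for the nucleophilic end, which in a nitrone is the oxygen. The forecaster reasoned that the furyl ring could stabilise partial positive or radical character at C4, so that O1-C4 could lag behind C9-C2. At the transition state it expected C9-C2 to be the shorter forming bond and O1-C4 the longer one. Both should stand clear of their final single-bond lengths. The forecaster argued that the bare carbon should keep resistance to the addition low. An internal alkyne should be somewhat less reactive than a terminal one, and the alkyne would have to bend its substituents out of line at some cost. Dispersion between the furyl ring and the nitrone framework should help hold the two molecules together. The forecaster concluded with a figure for the barrier from the separated molecules. The forecaster pictured both new bonds partly made and the triple bond partly bent, and it concluded that the transition state would be central.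

Now to the calculation, starting with the shape of the path. The path has a single stage. Its saddle point carries a single imaginary frequency of 392i cm-1.

The new carbon-carbon contact is the place to start. The calculation finds a C9-C2 distance of 2.13 Å at the transition state. The forecast of 2.20 Å for C9-C2 turned out 0.07 Å too long, which counts as a hit. The carbon-oxygen contact comes next. The optimised structure has an O1-C4 distance of 2.19 Å. The forecast of 2.38 Å for O1-C4 turned out 0.19 Å too long. The finished ring has a C9-C2 distance of 1.51 Å at the product end of the path and an O1-C4 distance of 1.38 Å.

Bond orders and charges come next. The bond orders are of Wiberg's kind, in the IAO basis and the charges are IAO charges, at B3LYP-D3(BJ)/def2-SVP. Charges on the reacting atoms can be followed along the way. C9 carries -0.25 e on C9 at the reactant end of the path, next to -0.19 e on C9 at the transition state. O1 carries -0.52 e on O1 at the reactant end of the path, next to -0.45 e on O1 at the transition state.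

How far have the new bonds come? The computed structure has a bond order of 0.37 for C9-C2 and a bond order of 0.29 for O1-C4. Among the bonds already present in the two molecules, it shows a bond order of 1.38 for C9-N7, a bond order of 2.34 for C2-C4 and a bond order of 1.23 for N7-O1. The forming bonds come with a synchronicity of 0.86 at the transition state. The motion across the saddle point divides up as well: C9-C2 makes up 70% of the stretching of the two forming bonds in the imaginary mode, and O1-C4 makes up 30% of the stretching of the two forming bonds in the imaginary mode. Measured against the change each new bond has to make, C9-C2 has made 37% of its change in bond order at the transition state, and O1-C4 has made 28% of its change in bond order. On average the two forming bonds stand at 32% of their change in bond order. The blind forecast that the transition state would be central does not hold: this is an early transition state.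

That leaves the energy. Here the level is PBE0-D3(BJ)/def2-TZVP//B3LYP-D3(BJ)/def2-SVP in the gas phase, energies are told in electronic energy and a barrier is measured from the separated molecules, save where something else is named. What does it take to bring the two molecules into this shape? The electronic distortion energy of partner A at B3LYP-D3(BJ)/def2-SVP in the gas phase, 12.4 kcal/mol, and that of partner B, 12.8 kcal/mol, are about the same. Once distorted, the partners meet with an electronic interaction energy of -16.3 kcal/mol between the two distorted partners at the transition state at B3LYP-D3(BJ)/def2-SVP in the gas phase. The whole step comes with a -48.3 kcal/mol reaction energy at PBE0-D3(BJ)/def2-TZVP//B3LYP-D3(BJ)/def2-SVP in the gas phase, in electronic energy, between the separate, relaxed molecules of the two sides. For the climb itself, the barrier in electronic energy above the separated molecules in the gas phase, always with the saddle point and the minima on both sides as optimised at B3LYP-D3(BJ)/def2-SVP, comes to 9.0 kcal/mol at B3LYP-D3(BJ)/def2-SVP, 13.5 kcal/mol at M06-2X/6-311+G(d,p), 10.7 kcal/mol at M06-2X/6-31G(d), 15.6 kcal/mol at M06-2X/def2-TZVP and 12.3 kcal/mol at PBE0-D3(BJ)/def2-TZVP. The blind forecast of 13.5 kcal/mol for the barrier in electronic energy above the separated molecules at PBE0-D3(BJ)/def2-TZVP//B3LYP-D3(BJ)/def2-SVP in the gas phase turned out 1.2 kcal/mol too high, which counts as a hit.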